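Which ring of atoms carries the bond changes at the saddle point? The reaction as drawn is `C[N:3](C)[CH2:4][C@H:2](C)[O:8]N>>C[N:3](C)[C@H:2](C)[CH2:4][O:8]N`. What changes in this step is this: a carbon-nitrogen bond forms, a carbon-oxygen bond forms, a carbon-nitrogen bond breaks and a carbon-oxygen bond breaks; the class of this step holds steps that start from one molecule, taken from two public data sets and computed anew, that share one pattern of such changes with it. Of a structure only the changing bonds, and which of them have an atom in common, decide on membership; 9 non-hydrogen atoms is the largest member's size.

The ring of reacting atoms at the saddle point has four members: C2, N3, C4 and O8, joined round the ring by the four bonds that change.

What is the reactant? It is a single open-chain molecule with a backbone of three carbons and no formal charge on any atom. C4 is a methylene group bonded to N3 and to C2. N3 is an amine nitrogen that bears two methyl groups besides C4. C2 is a stereocentre that bears one hydrogen and a methyl group. O8 stands on C2, and its other bond goes to an amino group.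

Which bonds change, and what is new in the product? C2-O8 breaks and C4-N3 breaks. C2-N3 forms and C4-O8 forms. In the product, C2 bears the dimethylamino nitrogen beside its hydrogen and methyl group, and the methylene carbon C4 bears the oxygen with its amino group.

B3LYP-D3(BJ)/def2-SVP, gas phase, for energies, geometries and harmonic frequencies alike; in this class one molecule passes through the saddle point, and both barriers count from the minimum at the reactant end of the path. No vibration is ever at rest; what all of them keep at absolute zero is the zero-point energy, and its change enters the barrier. This step has an electronic barrier of 83.2 kcal/mol; with zero-point energy it stands at 79.7 kcal/mol: a correction of -3.5 kcal/mol. 104 steps counted for the class: a median correction of -4.0 kcal/mol, four in five between -4.6 kcal/mol and -2.8 kcal/mol; this step's correction lies inside that range. With 4.0 kcal/mol taken off, the electronic barrier met the barrier with zero-point energy within 1.2 kcal/mol in at least four of five counted steps; the same serves for a further step of the class. On this step the rule predicts 79.2 kcal/mol, the calculation finds 79.7 kcal/mol, 0.5 kcal/mol away, inside the margin.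

How often such an estimate holds was counted on some computed cases of the class; for further cases it may hold less often.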